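What stays the same on both sides of this step: the chlorine-bearing indole with its carboxylic acid, the phenyl ring, and every bond in the drawing. Here it is: `c1c2c([c:6]([NH:3][C:4]([c:1]3ccccc3)=[O:5])c(C(=O)O)[nH]2)ccc1Cl` The moving part is C4-N3, which joins the carbonyl carbon to the nitrogen carrying H3 and the indole carbon C6. What happens here is a rotation about the carbon-nitrogen bond of an N-aryl amide. On C4 sit O5 and the phenyl ring, attached through C1. The source of both energies and geometries is OrbMol v2 (a neural network potential).

The forecaster began with the usual trans secondary amide, with C6 on the oxygen side, good conjugation, an almost flat nitrogen, and H3 able to reach the acid carbonyl. Turning about C4-N3 was taken to break the overlap between the nitrogen lone pair and the carbonyl. The phenyl on C4 already made that carbonyl a weaker acceptor and the aryl group on N3 competed for the lone pair, so the barrier was placed below that of a simple alkyl amide. The hydrogen bond of H3 was thought to survive largely at the saddle point, because the acyl group was what swung. After the turn, the indole was pictured pushed against the phenyl, with the rings stacking face to face, conjugation lost and the hydrogen bond to the acid weakened, which put that form above the one before the turn. At the transition state, the nitrogen was expected to pyramidalize and C4-N3 to stretch as it lost its partial double bond character.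

Now for the calculation. Gas-phase electronic energy is meant, counted from the starting form. The turn costs a barrier of 12.9 kcal/mol. A single starting conformer underlies the barrier. The guess of 16.5 kcal/mol for the barrier ended up 3.6 kcal/mol too high. Counted from the start, the final form is 3.8 kcal/mol higher, and the forecast of 4.5 kcal/mol for end minus start was 0.7 kcal/mol too high. The same profile carries 9.1 kcal/mol for the reverse step.

On the geometry side, C4-N3 runs from 1.37 Å through 1.45 Å in the transition state to 1.38 Å. The guess for the axis at the saddle point, 1.43 Å, lay 0.02 Å too short. Tracking the turn itself, the side of O5 is held by C6 before the turn and by H3 after the turn. At the saddle point the torsion angle O5-C4-N3-C6 comes to -67°; it is about 5° before the turn and about -170° after the turn. The torsion O5-C4-N3-H3 passes from about 160° before the turn to 62° in the transition state and to about 20° after the turn. At the saddle point both groups on N3 lean toward O5, one on each face of the carbonyl plane. The angle sum at N3 reads about 340° in the transition state, against 357° before the turn and 360° after the turn. N3-C6 turns as well on the way, and a turn about C4-C1 comes with the motion. Only one of the two paths over the top was followed. For the bonds left over, C4-C1 passes from 1.50 Å through 1.49 Å at the transition state to 1.50 Å, and at the saddle point C4-O5 stands at 1.20 Å; it is 1.21 Å before the turn and 1.21 Å after the turn. The potential approximates ωB97M-V in def2-TZVPD.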